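What has to be made and broken when the two molecules on the left of this drawing become the one on its right: `N#CC[N:7]=[N+:3]=[N-:6].Fc1ccc([C:1]#[CH:5])cc1>>N#CC[n:7]1[n:3][n:6][c:1](-c2ccc(F)cc2)[cH:5]1`?

Two bonds have to be made, N7-C5 and N6-C1, and no pair of bonded atoms comes apart. The step drawn here, read from left to right, is a 1,3-dipolar cycloaddition of an azide to an alkyne.

Take the left side one molecule at a time. The azide is a chain of three nitrogens, N7, N3 and N6, drawn with a double bond between each neighbouring pair. N3, in the middle of the chain, has a formal positive charge, and N6, at the open end, has a formal negative charge. N7 carries a methylene group, and that methylene group carries a cyano group. The alkyne has a triple bond between C1 and C5. C5 is the terminal carbon and bears a hydrogen. C1 bears a phenyl ring, which has a fluorine at the position para to C1.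

The right side is one molecule, a triazole: a five-membered ring of three nitrogens and two carbons. In it, N7, the nitrogen with the methylene group, is bonded to C5, the carbon with the hydrogen. N6, which has no substituent, is bonded to C1, the carbon with the fluorophenyl ring, and N3 lies between N7 and N6. C5-C1, drawn triple in the alkyne, is a ring bond of the triazole. N3-N6, drawn double in the azide, is a ring bond too. The formal charges on N3 and N6 are absent from the product.

All energies are electronic energies in the gas phase; reaction energies are differences between the separate, relaxed molecules of the two sides; the geometries come from B3LYP-D3(BJ)/def2-SVP and stay the same at both levels. For this step the calculation gives a reaction energy of -70.6 kcal/mol at M06-2X/def2-TZVP and of -73.9 kcal/mol at ωB97M-V/def2-TZVP; that is a shift of -3.3 kcal/mol. Over 427 counted steps of this class, the shift has a median of -3.5 kcal/mol, eight of ten from -4.5 kcal/mol to -3.1 kcal/mol; among those counted, this step lies inside that span. For a further step of this class, take 3.5 kcal/mol off its reaction energy at M06-2X/def2-TZVP to estimate the one at ωB97M-V/def2-TZVP, give or take 1.0 kcal/mol (how far the span above reaches from its median); that margin is on the change of level alone. On this step: -70.6 kcal/mol less 3.5 kcal/mol gives -74.1 kcal/mol, where ωB97M-V/def2-TZVP gives -73.9 kcal/mol; 0.2 kcal/mol apart, inside the margin.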